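`CCC(CC)[S@@H+:1][SiH2-:9]`

Si9-H1 has to form and S1-H1 has to break in `CCC(CC)[S@@H+:1][SiH2-:9]>>CCC(CC)[S:1][SiH3:9]`. On the left, H1 sits on S1, which carries a formal positive charge, and Si9 carries a formal negative charge and two hydrogens of its own. On the right, both formal charges are gone: S1 is a neutral sulfur with two single bonds, one to the branched alkyl carbon and one to Si9, and Si9 holds three hydrogens. S1 and Si9 are bonded on both sides as drawn, so H1 travels between two neighbouring atoms.

The step drawn here, read from left to right, is a shift of a hydrogen from sulfur to silicon in the Lewis adduct of a silylene with a single thiol molecule, the second half of the insertion into the S-H bond, computed in the gas phase.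

Which structures do the energies belong to? The saddle point and the minima on both sides were optimised at B3LYP-D3(BJ)/def2-SVP, the geometry's own level. Every other level named here is a single point on those geometries.

Two questions are open. How far from the geometry's own level does each of the other levels place the barrier? And how high is the barrier at each of them? The setting, unless another is named: electronic energy, B3LYP-D3(BJ)/def2-SVP, the gas phase, with a barrier measured from the reactant at its lowest located minimum.

Take the first question level by level, beginning with the one in the same basis set. Set against B3LYP-D3(BJ)/def2-SVP, B3LYP/def2-SVP//B3LYP-D3(BJ)/def2-SVP lowers the barrier, counted from the reactant at its lowest located minimum, by 1.3 kcal/mol; both barriers are in electronic energy in the gas phase.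

Next comes another functional in another basis set. Set against B3LYP-D3(BJ)/def2-SVP, PBE0-D3(BJ)/def2-TZVP//B3LYP-D3(BJ)/def2-SVP moves the barrier, counted from the reactant at its lowest located minimum, by 0.6 kcal/mol: the two values count as about the same; both barriers are in electronic energy in the gas phase.

The last level brings a third functional and a third basis set. Set against B3LYP-D3(BJ)/def2-SVP, ωB97X-D/6-311+G(d,p)//B3LYP-D3(BJ)/def2-SVP raises the barrier, counted from the reactant at its lowest located minimum, by 1.6 kcal/mol; both barriers are in electronic energy in the gas phase.

With the shifts told, how high is the climb itself? Carrying H1 from sulfur across to silicon costs a barrier of 16.3 kcal/mol in electronic energy above the reactant at its lowest located minimum at B3LYP-D3(BJ)/def2-SVP in the gas phase. The first of the single points returns a barrier of 15.0 kcal/mol in electronic energy above the reactant at its lowest located minimum at B3LYP/def2-SVP//B3LYP-D3(BJ)/def2-SVP in the gas phase. The second brings a barrier of 16.9 kcal/mol in electronic energy above the reactant at its lowest located minimum at PBE0-D3(BJ)/def2-TZVP//B3LYP-D3(BJ)/def2-SVP in the gas phase. The third, in the same order of levels as the shifts, brings a barrier of 17.9 kcal/mol in electronic energy above the reactant at its lowest located minimum at ωB97X-D/6-311+G(d,p)//B3LYP-D3(BJ)/def2-SVP in the gas phase.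

What about the far end of the path, the neutral structure on the right set against the charged one on the left? The calculation arrives at a reaction energy that comes to -42.8 kcal/mol in electronic energy between the reactant and the product, each at its lowest located minimum at B3LYP-D3(BJ)/def2-SVP in the gas phase. The first single point has a reaction energy that comes to -43.8 kcal/mol in electronic energy between the reactant and the product, each at its lowest located minimum at B3LYP/def2-SVP//B3LYP-D3(BJ)/def2-SVP in the gas phase. From the second comes a reaction energy that comes to -42.9 kcal/mol in electronic energy between the reactant and the product, each at its lowest located minimum at PBE0-D3(BJ)/def2-TZVP//B3LYP-D3(BJ)/def2-SVP in the gas phase. The third closes the series with a reaction energy that comes to -44.9 kcal/mol in electronic energy between the reactant and the product, each at its lowest located minimum at ωB97X-D/6-311+G(d,p)//B3LYP-D3(BJ)/def2-SVP in the gas phase.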